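Let us put it on the board: `C/[CH:1]=[CH:2]/[CH:3]=[CH:8]/CO.FC(F)[CH:9]=[O:6]>>C[C@@H:1]1[CH:2]=[CH:3][C@H:8](CO)[O:6][C@H:9]1C(F)F`. C1 carries a methyl group and C8 carries a hydroxymethyl group, so both ends of the four-carbon chain bear a substituent. C9 is the aldehyde carbon, double-bonded to O6, and its neighbour is a difluoromethyl group. Reading across the arrow, we see that C1-C9 forms and that C8-O6 forms as a new bond. C2-C3 rises to a double bond. C1-C2 drops to a single bond, C3-C8 drops to a single bond and C9-O6 drops to a single bond. The product is a six-membered ring with one oxygen in it. As drawn, from left to right, this step is a hetero-Diels-Alder reaction of a diene with a heterodienophile. We are looking at the exo transition state, with the difluoromethyl group as our reference.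

From these structures one would expect the aldehyde to be the electrophilic component. The forecaster reasoned that the difluoromethyl group would pull electron density from the carbonyl and lower its empty orbital. The methyl and hydroxymethyl groups should help by raising the filled orbital of the diene. That should put the barrier below the one for a plain aliphatic aldehyde. For the reaction energy the forecaster reasoned that the strong carbon-oxygen sigma bond gained would be offset by the strong carbonyl pi bond lost. It expected a smaller drive than with an all-carbon partner.

Now we need a number, and a frame for it. The setting, unless another is named: electronic energy, ωB97M-V/def2-TZVP//B3LYP-D3(BJ)/def2-SVP, the gas phase, with a barrier measured from the separated molecules. For the climb to the saddle point, the calculation arrives at a 17.2 kcal/mol barrier above the separated molecules, in electronic energy at ωB97M-V/def2-TZVP//B3LYP-D3(BJ)/def2-SVP in the gas phase. The blind forecast of 27.0 kcal/mol for the barrier in electronic energy above the separated molecules at ωB97M-V/def2-TZVP//B3LYP-D3(BJ)/def2-SVP in the gas phase turned out 9.8 kcal/mol too high.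

Let us walk through the kinds of energy, starting from that bare electronic value. Zero-point energy is the vibrational energy a molecule keeps even in its lowest quantum state. With this term included, we write a 19.7 kcal/mol barrier above the separated molecules, in electronic energy with zero-point energy at ωB97M-V/def2-TZVP//B3LYP-D3(BJ)/def2-SVP in the gas phase. Enthalpy comes next, and here we write an 18.5 kcal/mol barrier above the separated molecules, in enthalpy at ωB97M-V/def2-TZVP//B3LYP-D3(BJ)/def2-SVP in the gas phase. Free energy opens a new column on our board, with a 34.0 kcal/mol barrier above the separated molecules, in free energy (harmonic, 1 atm) at ωB97M-V/def2-TZVP//B3LYP-D3(BJ)/def2-SVP in the gas phase. Treating the low modes after Grimme, we note a 34.3 kcal/mol barrier above the separated molecules, in free energy (low modes after Grimme, 1 atm) at ωB97M-V/def2-TZVP//B3LYP-D3(BJ)/def2-SVP in the gas phase. With the standard state changed as well, we finish this column with a 32.4 kcal/mol barrier above the separated molecules, in free energy (low modes after Grimme, 1 M) at ωB97M-V/def2-TZVP//B3LYP-D3(BJ)/def2-SVP in the gas phase.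

Where does the step lead? The path ends with a reaction energy of -31.4 kcal/mol between the minima at the two ends of the path, in electronic energy at ωB97M-V/def2-TZVP//B3LYP-D3(BJ)/def2-SVP in the gas phase. The same two minima give a reaction energy of -27.3 kcal/mol between the minima at the two ends of the path, in electronic energy at B3LYP-D3(BJ)/def2-SVP in the gas phase. The relaxed molecules give a reaction energy of -33.4 kcal/mol between the separate, relaxed molecules of the two sides, in electronic energy at ωB97M-V/def2-TZVP//B3LYP-D3(BJ)/def2-SVP in the gas phase. The blind forecast of -21.0 kcal/mol for the reaction energy in electronic energy between the separate, relaxed molecules of the two sides at ωB97M-V/def2-TZVP//B3LYP-D3(BJ)/def2-SVP in the gas phase turned out 12.4 kcal/mol too high.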